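`Br[c:8]1[cH:4][cH:9]o[cH:7]1.c1csc([CH:3]=[O:2])c1`

Six atoms carry the change: C3 and O2 of the aldehyde group, and C7, C8, C4 and C9 of the furan. At the saddle point these reacting atoms form a ring of six, and the approach is exo.

What are the two molecules? One is `Br[c:8]1[cH:4][cH:9]o[cH:7]1`, a five-membered ring with one oxygen atom, in which C7 and C9 flank that oxygen, C8 bears the bromine and C4 bears a hydrogen. The other is `[O:2]=[CH:3]c1cccs1`, a thiophene ring that bears the aldehyde carbon C3, which is doubly bonded to O2. With labels the whole step reads `Br[c:8]1[cH:4][cH:9]o[cH:7]1.c1csc([CH:3]=[O:2])c1>>Br[C:8]1=[CH:4][C@@H:9]2O[C@H:7]1[C@@H:3](c1cccs1)[O:2]2`.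

Which bonds must change? Two new bonds are needed to reach `Br[C:8]1=[CH:4][C@@H:9]2O[C@H:7]1[C@@H:3](c1cccs1)[O:2]2`. C7-C3 forms, and C9-O2 forms. Inside the furan, C7-C8 drops to a single bond, C4-C9 drops to a single bond, and C8-C4 rises to a double bond. In the aldehyde group, C3-O2 drops to a single bond. The ring oxygen of the furan stays bonded to C7 and C9, so it ends as a bridge in a bicyclic product, and the thiophene ring stays on C3 as a spectator.

Where do the structures come from? The saddle point and the minima on both sides of it were optimised once, and every other level named below is an energy evaluated on those same structures. As for the convention, the level is B3LYP-D3(BJ)/def2-SVP in the gas phase and the energies are given in electronic energy, unless something else is named; a barrier is counted from the separated molecules.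

How high is the barrier where the structures were found, and what do the other three levels make of it? For this one saddle point, with the saddle point and the minima on both sides kept as optimised at B3LYP-D3(BJ)/def2-SVP, the barrier in electronic energy above the separated molecules in the gas phase comes to 25.7 kcal/mol at B3LYP-D3(BJ)/def2-SVP, 29.3 kcal/mol at B3LYP-D3(BJ)/def2-TZVP, 26.3 kcal/mol at ωB97M-V/def2-TZVP and 29.7 kcal/mol at ωB97X-D/def2-TZVP.

What of the energy of the product against the two starting molecules? The geometry's own level yields an 8.5 kcal/mol reaction energy in electronic energy between the separate, relaxed molecules of the two sides at B3LYP-D3(BJ)/def2-SVP in the gas phase. The next level in the series has a 12.5 kcal/mol reaction energy in electronic energy between the separate, relaxed molecules of the two sides at B3LYP-D3(BJ)/def2-TZVP//B3LYP-D3(BJ)/def2-SVP in the gas phase. Then comes a 3.1 kcal/mol reaction energy in electronic energy between the separate, relaxed molecules of the two sides at ωB97M-V/def2-TZVP//B3LYP-D3(BJ)/def2-SVP in the gas phase. The remaining level returns a 7.7 kcal/mol reaction energy in electronic energy between the separate, relaxed molecules of the two sides at ωB97X-D/def2-TZVP//B3LYP-D3(BJ)/def2-SVP in the gas phase.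

How far does each of the three other levels stand from the geometry's own level in the barrier? Taken in the same order of levels, going from B3LYP-D3(BJ)/def2-SVP to B3LYP-D3(BJ)/def2-TZVP//B3LYP-D3(BJ)/def2-SVP, in electronic energy in the gas phase, raises the barrier, counted from the separated molecules, by 3.6 kcal/mol. For the next one, going from B3LYP-D3(BJ)/def2-SVP to ωB97M-V/def2-TZVP//B3LYP-D3(BJ)/def2-SVP, in electronic energy in the gas phase, moves the barrier, counted from the separated molecules, by 0.6 kcal/mol, which counts as about the same. For the remaining one, going from B3LYP-D3(BJ)/def2-SVP to ωB97X-D/def2-TZVP//B3LYP-D3(BJ)/def2-SVP, in electronic energy in the gas phase, raises the barrier, counted from the separated molecules, by 4.0 kcal/mol.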